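Read the drawing for what sits at the end of each molecule: one ketene carries a fluorine on its end carbon, the other a methoxy group on its end carbon, and each of those two carbons also bears one hydrogen: `FC=[C:2]=[O:5].CO[CH:1]=[C:3]=O>>CO[C@@H:1]1/[C:2](=C\F)[O:5][C:3]1=O`. The step drawn here, read from left to right, is a [2+2] cycloaddition of two ketenes to a 4-alkylidene beta-lactone (the diketene type).

In the fluoroketene, the labelled atoms are the central carbon C2 and its oxygen O5. The carbon bearing the fluorine and the hydrogen has no label, and it is double-bonded to C2 on both sides of the arrow. In the methoxyketene, C1 is the end carbon, bearing the methoxy oxygen and a hydrogen, and C3 is the central carbon. The oxygen double-bonded to C3 has no label, and it remains a carbonyl oxygen in the product. The reacting atoms are therefore C1 and C3, joined by a carbon-carbon double bond in the methoxyketene, and C2 and O5, joined by a carbon-oxygen double bond in the fluoroketene.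

Two new bonds form. C1-C2 forms, joining the methoxy-bearing carbon to the central carbon of the fluoroketene. C3-O5 forms, joining the central carbon of the methoxyketene to the oxygen of the fluoroketene. C1-C3 drops to a single bond, and C2-O5 drops to a single bond.

The new ring has four members, with O5 as its oxygen and C3 as its carbonyl carbon. C1 is now a ring carbon bearing the methoxy group and the hydrogen, and the drawing gives it a fixed configuration. C2 bears a double bond outside the ring to the fluorine-bearing carbon.

B3LYP-D3(BJ)/def2-SVP, gas phase, for energies, geometries and harmonic frequencies alike; in this class two molecules meet at the saddle point, and both barriers count from the separated molecules. Zero-point energy is what a molecule's vibrations keep at absolute zero; a barrier takes in its change from starting point to saddle point. A correction of +1.4 kcal/mol leads from 2.8 kcal/mol in electronic energy to 4.2 kcal/mol with zero-point energy. Four in five of 272 counted reactions of the class show a correction from +0.8 kcal/mol to +1.9 kcal/mol, median +1.3 kcal/mol. For a further reaction of the class: its electronic barrier plus 1.3 kcal/mol, margin 0.6 kcal/mol: enough in at least four of five counted reactions. For this reaction the sum is 4.1 kcal/mol, the computed barrier 4.2 kcal/mol: a gap of 0.1 kcal/mol, inside the margin.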